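`Clc1ccc([C:5](CSc2ccccc2Br)=[O:6])cn1.[RuH2:1]<-1<-2(<-[C-]#[O+])<-[P](C)(C)CC[NH:3]2CC[P]1(C)C`

We begin with the ketone, whose carbonyl carbon C5 is bonded to a chloropyridine ring on one side and to a methylene carrying a bromophenyl thioether on the other. Beside it on the board we draw its partner, the ruthenium dihydride, and the whole step: `Clc1ccc([C:5](CSc2ccccc2Br)=[O:6])cn1.[RuH2:1]<-1<-2(<-[C-]#[O+])<-[P](C)(C)CC[NH:3]2CC[P]1(C)C>>Clc1ccc([C@@H:5](CSc2ccccc2Br)[O-:6])cn1.[RuH+:1]<-1<-2(<-[P](C)(CC[NH:3]1CC[P]2(C)C)C)<-[C-]#[O+]`. The origin of the energies and geometries is OrbMol v2, which is a neural network potential. The two drawn molecules form one complex at the start. The ligands on Ru1 at the start include carbon monoxide and an amine pincer with two dimethylphosphino arms. Ru1 also holds H1 and another hydride, and the amine nitrogen N3 carries H3. As drawn, the step is a hydride transfer from ruthenium to a carbonyl carbon, which gives an ion pair. In the drawing C5-H1 forms, and Ru1-H1 breaks. The step ends at an ion pair, in which O6 is held by H3 on N3. The other steps of the cycle were not computed. We keep our eyes on H1, C5, O6 and H3 from here on.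

The forecaster had the drawing, the kind of step, the method and a note on the starting form, and no number. The forecaster read the metal as electron-rich, with its hydrides, strongly donating phosphino arms and amine set against a single carbon monoxide, and it judged H1, opposite the other hydride, ready to leave. It reasoned that the electron-poor chloropyridine ring and the sulfur-bearing methylene made C5 a good acceptor. It expected H3 to hold O6 by a hydrogen bond from the start, tightening as charge gathered on oxygen and offsetting much of the cost of separating charge in the gas phase. It therefore judged the barrier low, though not negligible. It expected a tight ion pair at the end, with the alkoxide near a cationic metal bearing an open site, and it reasoned that the new carbon-hydrogen bond and the ionic hydrogen bond roughly repaid the lost ruthenium-hydride and carbonyl pi bonds, leaving the step slightly uphill. The forecaster concluded that such a step placed the saddle somewhat past the midpoint of carbon-hydrogen formation, with Ru1-H1 only moderately stretched.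

Now we put the calculation beside that reasoning. OrbMol v2 was fitted to ωB97M-V/def2-TZVPD; a small network trained at that level on like steps corrected the electronic energies. Energies go on the board first. Barriers count from the starting form, as gas-phase electronic energy. We locate a saddle point 5.0 kcal/mol above the start. The start is one located arrangement of the partners, in one conformer, which need not be the lowest. The forecast of 9.5 kcal/mol for the barrier proved 4.5 kcal/mol too high. The second minimum sits 2.7 kcal/mol below the first. The guess for end minus start, 3.0 kcal/mol, came out 5.7 kcal/mol too high. The electronic energies include no zero-point energy, and a hydrogen moves in this step.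

How far has H1 travelled? At the transition state C5-H1 measures 1.67 Å. On C5-H1 at the saddle point the forecaster offered 1.55 Å, which is 0.12 Å too short. Ru1-H1 measures 1.77 Å at the saddle. The guess for Ru1-H1 at the saddle point, 1.88 Å, turned out 0.11 Å too long. The angle Ru1-H1-C5 is 147° in the transition structure. And what is happening at the other end of the ketone? At the saddle point O6···H3 is 1.95 Å. At the transition state N3-H3 comes to 1.03 Å, and at the transition state the angle N3-H3-O6 comes to 148°. At the transition state O6-C5 reads 1.24 Å. Ru1-N3 reads 2.19 Å in the transition structure. At the end H1 still bridges to Ru1, although the drawing gives no bond. No bond lengths are given for the start and the end, as too few were checked.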